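I look at the drawing before anything else. The step is `N#Cc1cccc(/[CH:6]=[CH:5]/[O:3][CH2:2][C:4]#[CH:1])c1>>N#Cc1cccc([C@@H:6]([CH:1]=[C:4]=[CH2:2])[CH:5]=[O:3])c1`. C6 carries the aromatic ring, and that ring carries a cyano group. C6 is double-bonded to C5, and C5 holds O3. O3 is joined to the methylene carbon C2. C2 sits on the alkyne carbon C4, and C1 is the alkyne's terminal carbon, with one hydrogen.

Now I read the changes off both sides. C6-C1 forms. O3-C2 breaks. C5-O3 rises to a double bond. C2-C4 rises to a double bond. C6-C5 drops to a single bond. In the product, C4-C1 is a double bond. At the transition state, the reacting atoms form a ring of six atoms.

As drawn, from left to right, this step is a propargyl Claisen-type [3,3]-sigmatropic rearrangement to an allene.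

How high is the barrier of this saddle point? Which number do I call the barrier? How far does that number move with the kind of energy, the level and the medium?

I fix my reference now. Energies are given in electronic energy at ωB97M-V/def2-TZVP//B3LYP-D3(BJ)/def2-SVP in the gas phase, unless something else is named, and a barrier is counted from the reactant at its lowest located minimum. I start from a barrier in electronic energy above the reactant at its lowest located minimum at ωB97M-V/def2-TZVP//B3LYP-D3(BJ)/def2-SVP in the gas phase that comes to 31.4 kcal/mol.

Next comes zero-point energy, and I write down a barrier in electronic energy with zero-point energy above the reactant at its lowest located minimum at ωB97M-V/def2-TZVP//B3LYP-D3(BJ)/def2-SVP in the gas phase that comes to 29.3 kcal/mol. For enthalpy, I write down a barrier in enthalpy above the reactant at its lowest located minimum at ωB97M-V/def2-TZVP//B3LYP-D3(BJ)/def2-SVP in the gas phase that comes to 29.0 kcal/mol. Free energy gives a barrier in free energy (harmonic, 1 atm) above the reactant at its lowest located minimum at ωB97M-V/def2-TZVP//B3LYP-D3(BJ)/def2-SVP in the gas phase that comes to 30.6 kcal/mol. I change the standard state and have a barrier in free energy (harmonic, 1 M) above the reactant at its lowest located minimum at ωB97M-V/def2-TZVP//B3LYP-D3(BJ)/def2-SVP in the gas phase that comes to 30.6 kcal/mol.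

In Grimme's treatment, each vibration's entropy lies between that of a harmonic oscillator and that of a free rotor, the softer the vibration the closer to the rotor, while zero-point energy and enthalpy stay harmonic. With that treatment I have a barrier in free energy (low modes after Grimme, 1 atm) above the reactant at its lowest located minimum at ωB97M-V/def2-TZVP//B3LYP-D3(BJ)/def2-SVP in the gas phase that comes to 30.1 kcal/mol. With the other standard state I have a barrier in free energy (low modes after Grimme, 1 M) above the reactant at its lowest located minimum at ωB97M-V/def2-TZVP//B3LYP-D3(BJ)/def2-SVP in the gas phase that comes to 30.1 kcal/mol.

I go back to electronic energy and change the level. Keeping the structures of the saddle point and of the minima on both sides as B3LYP-D3(BJ)/def2-SVP gave them, the barrier in electronic energy above the reactant at its lowest located minimum in the gas phase is 27.1 kcal/mol at B3LYP-D3(BJ)/def2-SVP, 33.0 kcal/mol at M06-2X/def2-TZVP, 29.0 kcal/mol at PBE0-D3(BJ)/def2-SVP and 31.4 kcal/mol at ωB97M-V/def2-TZVP. I measure two of these against the level of the geometry. Going from B3LYP-D3(BJ)/def2-SVP to M06-2X/def2-TZVP//B3LYP-D3(BJ)/def2-SVP, in electronic energy in the gas phase, raises the barrier, counted from the reactant at its lowest located minimum, by 5.9 kcal/mol. Going from B3LYP-D3(BJ)/def2-SVP to PBE0-D3(BJ)/def2-SVP//B3LYP-D3(BJ)/def2-SVP, in electronic energy in the gas phase, raises the barrier, counted from the reactant at its lowest located minimum, by 1.9 kcal/mol.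

The medium comes last, and I take one solvent at a time. Going from the gas phase to a conductor-like polarizable continuum model of acetonitrile at B3LYP-D3(BJ)/def2-SVP, in electronic energy, moves the barrier, counted from the reactant at its lowest located minimum, by 0.8 kcal/mol, which counts as about the same; going from the gas phase to the SMD (solvation model based on density) continuum model of acetonitrile at B3LYP-D3(BJ)/def2-SVP, in electronic energy, moves the barrier, counted from the reactant at its lowest located minimum, by 1.0 kcal/mol, which counts as about the same. Going from the gas phase to a conductor-like polarizable continuum model of toluene at B3LYP-D3(BJ)/def2-SVP, in electronic energy, moves the barrier, counted from the reactant at its lowest located minimum, by 0.5 kcal/mol, which counts as about the same; going from the gas phase to the SMD (solvation model based on density) continuum model of toluene at B3LYP-D3(BJ)/def2-SVP, in electronic energy, moves the barrier, counted from the reactant at its lowest located minimum, by 0.2 kcal/mol, which counts as about the same.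

Where does the step lead? The path ends with a reaction energy in electronic energy between the minima at the two ends of the path at ωB97M-V/def2-TZVP//B3LYP-D3(BJ)/def2-SVP in the gas phase that comes to -20.0 kcal/mol. The step also has a reaction energy in electronic energy between the minima at the two ends of the path at B3LYP-D3(BJ)/def2-SVP in the gas phase that comes to -19.7 kcal/mol.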